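What happens to the atoms in `Fc1cccc([CH:8]=[O+:4][BH3-:7])c1>>Fc1cccc([CH2:8][O:4][BH2:7])c1`, and what barrier does this step have?

The bond to be made is H7-C8, and the bond to be broken is B7-H7. The step drawn here, read from left to right, is a hydride shift from boron to carbon in the Lewis adduct of a borane and a carbonyl compound. Let us take the reactant piece by piece. It is a single molecule, with a benzene ring at one end and a boron atom at the other. The ring has six carbons and carries two substituents: a fluorine and C8, with one ring carbon between the two positions. C8 is joined to the ring, bears one hydrogen of its own and has a double bond to O4. O4 has two neighbours, C8 and B7, and carries a formal positive charge. B7 carries a formal negative charge and has four bonds: one to O4, one to H7 and one each to two further hydrogens. H7 is one of three hydrogens on boron, and only the name given to it here marks it out from the other two.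

Now the changes. H7-C8 forms and B7-H7 breaks in the same step, and C8-O4 drops to a single bond. The link between O4 and B7 is drawn as a single line on both sides of the reaction. The ring and its fluorine are drawn the same on both sides as well. In the product, the new H7-C8 bond gives C8 two hydrogens between the ring and O4. The formal charges on O4 and B7 are gone, and B7 now bears two hydrogens and has three bonds in all.

The geometries come from B3LYP-D3(BJ)/def2-SVP; the barriers, electronic energies in the gas phase, count from the reactant at its lowest located minimum. Between B3LYP/def2-SVP and B3LYP-D3(BJ)/def2-SVP this step's barrier moves by -0.8 kcal/mol: from 16.5 kcal/mol to 15.7 kcal/mol. Its class, 151 steps computed alike, has a median of -1.0 kcal/mol for that change, with eight of ten from -1.8 kcal/mol to -0.5 kcal/mol: this step lies inside that span. Add the class's median to a barrier at B3LYP/def2-SVP: in eight of ten or more of these steps the sum lay within 0.8 kcal/mol of the barrier at B3LYP-D3(BJ)/def2-SVP; on a next step of the class allow for as much. For this step too the sum came within the allowance: 15.5 kcal/mol, 0.2 kcal/mol from its barrier at B3LYP-D3(BJ)/def2-SVP; taken as it is, the barrier at B3LYP/def2-SVP misses that at B3LYP-D3(BJ)/def2-SVP by 0.8 kcal/mol; this step is itself among the 151 steps counted.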